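Bonds to make in `CC[C:5](C)=[N+:3]=[N-:9].CCO[C:4]#[CH:6]>>CCO[C:4]1=[CH:6][N:9]=[N:3][C@:5]1(C)CC`: C5-C4 and N9-C6. Bonds that give up order: C5-N3 drops to a single bond and C4-C6 drops to a double bond. No bond on the drawing breaks outright: every atom of both molecules ends up in the one product.

Start with the diazo side, `CC[C:5](C)=[N+:3]=[N-:9]`. C5 carries a methyl and an ethyl group and is double-bonded to N3. N3 bears the formal plus charge and is double-bonded in turn to N9, the terminal nitrogen with the formal minus charge. So the part that reacts is a three-atom chain, C5, N3, N9, with C5 and N9 as its two ends.

Now the other side, `[CH:6]#[C:4]OCC`. C4 is the alkyne carbon that carries the ethoxy oxygen, C6 is the terminal alkyne carbon with its one hydrogen, and the triple bond runs between them.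

Line the two up by the labels. C5, one end of the chain, goes to C4, the carbon with the ethoxy group; N9, the other end, goes to C6, the carbon with the hydrogen.

The product `CCO[C:4]1=[CH:6][N:9]=[N:3][C@:5]1(C)CC` has a five-membered ring, read around as C4, C6, N9, N3, C5 and back to C4. The formal charges are gone. N3-N9 is drawn as a double bond on both sides of the arrow, and it now lies inside the ring. C4 and C6 hold the ring's other double bond, with the ethoxy group still on C4 and the hydrogen still on C6. C5 now has four different groups on it, methyl, ethyl, N3 and C4, so it is a stereocentre, drawn here as one configuration.

At the saddle point the reacting atoms form a ring of five atoms. How high is that saddle point?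

Each number in a solvent rests on single points at the gas-phase geometries, in electronic energy at B3LYP-D3(BJ)/def2-SVP, and is set against the gas phase; the barrier is counted from the complex of the two partners; up to 0.5 kcal/mol counts as about the same.

The calculation gives this step a barrier of 12.3 kcal/mol in the gas phase.

In acetonitrile the conductor-like model raises the barrier by 1.1 kcal/mol and SMD raises it by 0.9 kcal/mol.

In toluene the conductor-like model raises the barrier by 0.6 kcal/mol and SMD raises it by 0.4 kcal/mol: the second counts as about the same as in the gas phase.

In the conductor-like model the barrier comes out about the same in acetonitrile and in toluene: 0.5 kcal/mol apart.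

Charges are IAO charges.

The labelled atoms are C5 with its methyl and ethyl groups, N3 and N9 of the diazo unit, and the alkyne carbons C4 and C6; at them C5-C4 and N9-C6 form, C5-N3 drops to a single bond, C4-C6 drops to a double bond, and N3-N9 is drawn double on both sides.

At the transition state the labelled atoms bear 0.17 e less charge, signs aside, than at the reactant end of the path.

In every 100 steps computed alike whose labelled atoms bear over 0.10 e less charge, signs aside, at the transition state, acetonitrile in the conductor-like model lowers the barrier in 31, raises it in 33 and leaves it about the same in 36: this step belongs to the 33 with the higher barrier; in SMD acetonitrile raises this step's barrier.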